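`CCS/[CH:7]=[CH:6]/[CH:4]=[CH2:3].COC(=O)C[CH:1]=[O:9]`

The ring in which the bonds change holds six reacting atoms at the saddle point, C3, C4, C6, C7, O9 and C1, and I read them off the step `CCS/[CH:7]=[CH:6]/[CH:4]=[CH2:3].COC(=O)C[CH:1]=[O:9]>>CCS[C@@H:7]1[CH:6]=[CH:4][CH2:3][C@@H:1](CC(=O)OC)[O:9]1`. The step drawn here, read from left to right, is a hetero-Diels-Alder reaction of a diene with a heterodienophile. I go round the ring now. C3-C1 forms. C7-O9 forms. Those are the two new bonds. C1-O9 drops to a single bond. C3-C4 drops to a single bond. C6-C7 drops to a single bond. C4-C6 rises to a double bond. The ethylthio group stays on C7, and the side chain with the ester group stays on C1. The product `CCS[C@@H]1C=CC[C@@H](CC(=O)OC)O1` carries a six-membered ring with one oxygen in it. That is the bookkeeping of the bonds done.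

Now the energy, and I fix the ground first. The saddle point and the minima on both sides were optimised at B3LYP-D3(BJ)/def2-SVP, and every other level is a single point on those geometries. Here the level is B3LYP-D3(BJ)/def2-SVP in the gas phase, energies are told in electronic energy and a barrier is measured from the separated molecules, save where something else is named. How high is the saddle point? The calculation gives a 14.0 kcal/mol barrier above the separated molecules, in electronic energy at B3LYP-D3(BJ)/def2-SVP in the gas phase. And what separates the two ends of the step? I write down a reaction energy that comes to -32.2 kcal/mol between the separate, relaxed molecules of the two sides, in electronic energy at B3LYP-D3(BJ)/def2-SVP in the gas phase.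

What does each other level make of these two numbers? How far does each barrier stand from this one? I take them one at a time.

I start with a change of basis set alone, and the single points there yield a 13.6 kcal/mol barrier above the separated molecules, in electronic energy at B3LYP-D3(BJ)/6-31G(d)//B3LYP-D3(BJ)/def2-SVP in the gas phase. For the two ends I note a reaction energy that comes to -31.9 kcal/mol between the separate, relaxed molecules of the two sides, in electronic energy at B3LYP-D3(BJ)/6-31G(d)//B3LYP-D3(BJ)/def2-SVP in the gas phase. Going from B3LYP-D3(BJ)/def2-SVP to B3LYP-D3(BJ)/6-31G(d)//B3LYP-D3(BJ)/def2-SVP, in electronic energy in the gas phase, moves the barrier, counted from the separated molecules, by 0.4 kcal/mol: the two values count as about the same.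

Next comes a different functional with a different basis set, and here I get a 15.7 kcal/mol barrier above the separated molecules, in electronic energy at PBE0-D3(BJ)/def2-TZVP//B3LYP-D3(BJ)/def2-SVP in the gas phase. The ends of the step come with a reaction energy that comes to -32.7 kcal/mol between the separate, relaxed molecules of the two sides, in electronic energy at PBE0-D3(BJ)/def2-TZVP//B3LYP-D3(BJ)/def2-SVP in the gas phase. Going from B3LYP-D3(BJ)/def2-SVP to PBE0-D3(BJ)/def2-TZVP//B3LYP-D3(BJ)/def2-SVP, in electronic energy in the gas phase, raises the barrier, counted from the separated molecules, by 1.7 kcal/mol.

One level remains, and I read off a 20.0 kcal/mol barrier above the separated molecules, in electronic energy at ωB97X-D/6-311+G(d,p)//B3LYP-D3(BJ)/def2-SVP in the gas phase. Beside it stands a reaction energy that comes to -31.3 kcal/mol between the separate, relaxed molecules of the two sides, in electronic energy at ωB97X-D/6-311+G(d,p)//B3LYP-D3(BJ)/def2-SVP in the gas phase. Going from B3LYP-D3(BJ)/def2-SVP to ωB97X-D/6-311+G(d,p)//B3LYP-D3(BJ)/def2-SVP, in electronic energy in the gas phase, raises the barrier, counted from the separated molecules, by 6.0 kcal/mol.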